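Which bond has to be made, and which broken, in `C[C:5](=[CH2:4])[C:2](c1ccccc1F)=[N+:3]=[N-:7]>>C[C:5]1=[C:2](c2ccccc2F)[N:3]=[N:7][CH2:4]1`? C4-N7 forms, and no bond breaks outright. The step drawn here, read from left to right, is a 1,5-electrocyclisation of a vinyldiazo compound to a 3H-pyrazole. What is the reactant? It is an open chain with a diazo unit at one end of the reacting atoms: C2 is double-bonded to N3 and N3 to N7, with a formal plus charge on N3 and a formal minus charge on N7. C2 also bears a phenyl ring with a fluorine ortho to the point of attachment, and it is joined to C5. C5 bears a methyl group and is double-bonded to the methylene end C4. What does the product look like? It has no formal charges, and it holds a five-membered ring of C5, C2, N3, N7 and C4. What happens in the carbon frame? C4-C5 drops to a single bond, and C5-C2 rises to a double bond. You also find C2 singly bonded to N3 in the product, where the reactant has a double bond between those two atoms. No structure was relaxed in a solvent model: each such model acts on the gas-phase geometries as they are; every barrier here is an electronic energy at B3LYP-D3(BJ)/def2-SVP; barriers are heights above the reactant at its lowest located minimum. For this step a barrier of 22.8 kcal/mol in a conductor-like polarizable continuum model of acetonitrile stands beside one of 22.5 kcal/mol in the SMD (solvation model based on density) continuum model of acetonitrile; that makes a shift of -0.3 kcal/mol. Among the steps counted for the class, 97 in all, eight of ten shifts lie from -0.7 kcal/mol to -0.3 kcal/mol, around a median of -0.6 kcal/mol; this step, itself counted, lies at the upper edge of that span. Should a further step of the class come up, take 0.6 kcal/mol off the value in the conductor-like model of acetonitrile, and the result estimates that step's barrier in the SMD model of acetonitrile, the margin being 0.3 kcal/mol (so far does the span reach from its median); the margin speaks of the shift alone and leaves open whether either model is right. With this step's own numbers the rule reads 22.8 kcal/mol less 0.6 kcal/mol, or 22.2 kcal/mol; the calculation in the SMD model of acetonitrile gives 22.5 kcal/mol; the gap, 0.3 kcal/mol, lies inside the margin; the barrier in the conductor-like model of acetonitrile, left as it is, lies just as far from the value computed in the SMD model of acetonitrile, 0.3 kcal/mol.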